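What has to happen to the bonds in `C[CH:3]([CH2:8]O)[C:4](O)(O)[CH:9]=O>>C[CH:3]=[C:4](O)O.O=[CH:9][CH2:8]O`, and how high is the barrier of that step?

C8-C9 has to form, and C4-C9 and C3-C8 have to break. Its class: steps of two public data sets, computed anew, in which bonds between the same elements form, break and change their order in the same pattern.

Let us start with the molecule on the left, an open chain with no ring as drawn. C3 carries a methyl group, a hydrogen, the hydroxymethyl carbon C8 and C4. C4 carries two hydroxyl groups, and its remaining bonds go to C3 and to C9. C9 is an aldehyde carbon: it bears a hydrogen and a doubly bonded oxygen, and C4 is its one carbon neighbour. C8 carries two hydrogens and a hydroxyl group, and C3 is its one carbon neighbour. The four reacting atoms therefore stand in a row as drawn: C8, C3, C4, C9, with C3 and C4 as the middle pair and C8 and C9 as the ends.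

Now look at what the change does to that row. The two end atoms, C8 and C9, each leave the middle pair and join each other. Every oxygen and every hydrogen stays on the carbon that bears it, and the methyl group stays on C3. At the saddle point the reacting atoms C3, C4, C9 and C8 form a ring of four atoms.

One molecule on the left gives two on the right. C4-C3 rises to a double bond in `C[CH:3]=[C:4](O)O`, with C3 bearing its methyl group and hydrogen and C4 its two hydroxyl groups. The new C8-C9 bond makes `O=[CH:9][CH2:8]O`, in which C9 is still an aldehyde carbon and C8 still bears its hydroxyl group.

Barriers from the minimum at the reactant end of the path, in electronic energy, in the gas phase, on geometries optimised at B3LYP-D3(BJ)/def2-SVP. This step's barrier is 82.2 kcal/mol at B3LYP/def2-SVP and 82.1 kcal/mol at B3LYP-D3(BJ)/def2-SVP: it moves by -0.1 kcal/mol. Over 413 steps of the class, computed alike, that change has a median of -0.5 kcal/mol; its middle eight tenths run from -1.3 kcal/mol to +0.1 kcal/mol: this step lies inside that span. A small median move, -0.5 kcal/mol: what counts on a next step of this class computed alike is the allowance, 0.8 kcal/mol around the barrier at B3LYP/def2-SVP with the median added: it held in eight of ten or more of these steps. On this step itself 82.2 kcal/mol with the median added gives 81.7 kcal/mol, 0.4 kcal/mol from the 82.1 kcal/mol at B3LYP-D3(BJ)/def2-SVP: within that allowance; taken as it is, the barrier at B3LYP/def2-SVP misses that at B3LYP-D3(BJ)/def2-SVP by 0.1 kcal/mol; this step is one of the 413 steps counted.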